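Two bonds have to be made in `CC[C:4]#[N+:2][CH2-:7].COC[N:5]=[CH2:9]>>CC[C:4]1=[N:2][CH2:7][N:5](COC)[CH2:9]1`, C4-C9 and C7-N5, and none of the links present in the two starting molecules has to be broken outright. The step drawn here, read from left to right, is a 1,3-dipolar cycloaddition of a nitrile ylide to an imine. The nitrile ylide `[CH2-:7][N+:2]#[C:4]CC` contributes the three-atom unit of C4, N2 and C7. Its C4 carries an ethyl group and is joined by a triple bond to N2, which bears a formal positive charge, while C7 is a methylene end with a formal negative charge. The imine `[CH2:9]=[N:5]COC` contributes a double bond between C9, a methylene end, and N5, which carries a methoxymethyl group. The product `CC[C:4]1=[N:2][CH2:7][N:5](COC)[CH2:9]1` is one neutral molecule built on a five-membered ring of three carbon atoms and two nitrogen atoms, in the ring order C4, N2, C7, N5, C9. The new bond C4-C9 links the ethyl-bearing carbon of the ylide to the methylene carbon of the imine. The new bond C7-N5 links the methylene end of the ylide to the imine nitrogen. Of the links already present, C9-N5 drops to a single bond, and the triple bond between C4 and N2 appears in the product as a ring double bond. The formal charges on N2 and C7 are absent from the product. The class is one in which two molecules become one; energies, geometries and harmonic frequencies alike come from B3LYP-D3(BJ)/def2-SVP, gas phase; the two reaction energies told here are taken between the separate, relaxed molecules of the two sides, as the product side's energy less the reactant side's. For this step the calculation gives a reaction energy of -66.2 kcal/mol in electronic energy and of -60.6 kcal/mol with zero-point energy: its correction is +5.6 kcal/mol. The correction is a change in zero-point energy, the energy that every vibration keeps even at absolute zero: two molecules end as one, so free motion has turned into further vibrations, and the product side holds more zero-point energy. Across all classes, over 22,029 computed steps in which two molecules become one (none larger than 28 non-hydrogen atoms), the median of the corrections is +4.5 kcal/mol and four in five fall between +3.4 kcal/mol and +5.6 kcal/mol; where no class is known, add 4.5 kcal/mol to the electronic reaction energy and keep a margin of 1.1 kcal/mol. That margin comes from the classes counted, most of them cycloadditions, and holds less often outside them. Among 45 counted steps of this class the median correction is +5.9 kcal/mol; +5.7 kcal/mol to +6.5 kcal/mol holds four in five; this step's own correction lies under that range. Knowing the class sharpens the estimate: add 5.9 kcal/mol to the electronic reaction energy of a further step to reach the one with zero-point energy, margin 0.6 kcal/mol, as far as that range reaches from the median; the margins told here describe the correction's spread, not the reaction energy's accuracy. On this step, by the count of molecules alone, -66.2 kcal/mol plus 4.5 kcal/mol gives -61.7 kcal/mol, 1.1 kcal/mol from the computed -60.6 kcal/mol: inside the count's margin of 1.1 kcal/mol. Worked with the class's median, -66.2 kcal/mol plus 5.9 kcal/mol comes to -60.3 kcal/mol, 0.3 kcal/mol from the computed -60.6 kcal/mol, inside the class's margin of 0.6 kcal/mol; on this step the class's rule is the closer of the two; since the class's margin is the longer side of the class's range, a step beyond the end nearer the median can still lie inside that margin.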